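What can be read off the drawing before any energy is asked for? The reactant `[H]/N=C1/C=C[CH2:3][O:2]1` is a five-membered ring. C3 is a methylene carbon in that ring. It carries the two hydrogens H3a and H3b, and its ring neighbours are the oxygen O2 on one side and an alkene carbon on the other. Beyond O2 sits the ring carbon that bears the exocyclic imine. The products are `[H][H]` and `[NH-]C1=CC=[C:3]=[O+:2]1`. So C3-H3a breaks, C3-H3b breaks, and the new bond H3b-H3a forms; both hydrogens leave from the same carbon. In the product as drawn, C3 has no hydrogen, O2 carries a formal positive charge and the nitrogen a formal negative one.

What would one say from the structures alone? The forecaster reasoned that two carbon-hydrogen bonds have to be given up while a single bond between the hydrogens is gained. It thought that the oxygen next to C3 could make up only part of what the carbon is left lacking, so the climb should be costly. The forecaster argued that the two hydrogens on C3 are equivalent at the start and end up in the same molecule, so the two carbon-hydrogen bonds should stretch together. The forecaster judged that the product side is the costlier one, so the transition state should resemble the products. The forecaster pictured a single saddle point with no intermediate, and it expected nothing separable behind it.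

Before a number can be weighed, its meaning has to be fixed. For the energies, the level is B3LYP-D3(BJ)/def2-SVP in the gas phase and the energies are given in electronic energy, unless something else is named; a barrier is counted from the minimum at the reactant end of the path. For the bonds, charges are IAO charges and bond orders are Wiberg bond orders in the IAO basis.

Where do the three atoms stand near the reactant end of the path? In the calculation, at 7% of the stretch of the path in which the bonds change the electronic energy at B3LYP-D3(BJ)/def2-SVP in the gas phase is 48.7 kcal/mol above the minimum at the reactant end of the path, with H3b-H3a at 1.48 Å (bond order 0.01), C3-H3b at 1.09 Å (0.91), C3-H3a at 1.47 Å (0.75).

The next thing to know is where the top of the path lies. On that stretch, the transition state comes at 54% of the stretch of the path in which the bonds change. And how do the bonds of H3b stand there? C3-H3b and H3b-H3a are about equally far along at the transition state.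

How high is that top? The climb comes out as a barrier of 88.2 kcal/mol in electronic energy above the minimum at the reactant end of the path at B3LYP-D3(BJ)/def2-SVP in the gas phase. A single-point energy on the same geometries gives a barrier of 93.6 kcal/mol in electronic energy above the minimum at the reactant end of the path at ωB97M-V/def2-TZVP//B3LYP-D3(BJ)/def2-SVP in the gas phase. As to the height, the blind forecast of 85.0 kcal/mol for the barrier in electronic energy above the minimum at the reactant end of the path at B3LYP-D3(BJ)/def2-SVP in the gas phase lies 3.2 kcal/mol under the calculated value.

What is left to look at is the product end: the distance between the two hydrogens, and their distances from C3. There, at 98% of the stretch of the path in which the bonds change the electronic energy at B3LYP-D3(BJ)/def2-SVP in the gas phase is 84.2 kcal/mol above the minimum at the reactant end of the path, with H3b-H3a at 0.78 Å (bond order 0.92), C3-H3b at 2.05 Å (0.07), C3-H3a at 2.70 Å (0.06).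

Now the remaining questions can be closed. On the sequence of the two carbon-hydrogen bonds, the blind forecast that the two bonds would change together along the path is one that the numbers lean against: they put C3-H3a ahead of C3-H3b, though not by enough on every measure for a firm call. The forecast that the transition state would be late holds: judged by how far the bond changes have come, the transition state is late. Regarding the shape of the path, the forecast that the path would run in one stage holds: the path runs in one stage.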